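Student: How high is the barrier for opening this three-membered ring with a hydrogen shift, and what does the saddle point look like?

Tutor: Let us take a forecast made from the structures alone and then hold it against the calculation. The forecaster thought of the ring on seeing the drawing. It reasoned that a small ring with two neighbouring nitrogens and an outside double bond would give up a good deal of energy on opening. That release, the forecaster argued, should help the step, and the conjugated chain of the product should help as well. Against this the forecaster reasoned that a hydrogen shift between two directly bonded atoms would be geometrically awkward. It pictured the hydrogen squeezed into a tight three-centre arrangement above the bond between its old and its new partner. The forecaster assumed that the ring bond to carbon would have to stretch considerably at the same point, so that the two nitrogens could build their double bond. It thought that the amino group would ease this by feeding electron density into the developing azo unit. Weighing these points, the forecaster expected a barrier that one could climb with effort. For the geometry the forecaster pictured the hydrogen shared about equally between nitrogen and carbon, with the new bond to carbon expected to be stretched. The breaking ring bond was expected to be clearly beyond a single bond without being separated. On those grounds the forecaster judged that the transition state would be central.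

Now the structures themselves. The reactant is `C=[C:3]1[NH:4][N:2]1N` and the product is `C=[CH:3]/[N:4]=[N:2]/N`. In the reactant C3, N4 and N2 make up the three-membered ring, H4 sits on N4, and N2 carries the amino group. Between reactant and product N4-H4 breaks, C3-N2 breaks and C3-H4 forms, while N2-N4 rises to a double bond. The reacting atoms at the saddle point form a ring of four atoms.

What does that one picture at the saddle point look like? For the distances the calculation gives 1.47 Å for N4-H4 and 1.45 Å for C3-N2 and 1.23 Å for C3-H4 at the transition state. To say how much of each bond is there, a convention is needed: the bond orders are of Wiberg's kind, in the IAO basis and the charges are IAO charges, at B3LYP-D3(BJ)/def2-SVP on the data set's geometries. With it, the calculation gives N4-H4 with a bond order of 0.28 at the transition state and C3-H4 with a bond order of 0.51. The hydrogen has thus moved further towards carbon than in the forecaster's picture of about equal sharing. The ring bond is another matter: the bond order of C3-N2 at the transition state, 0.90, is larger than that of N4-H4, 0.28. Expressed as shares of change, N4-H4 stands at 69% of its change in bond order at the transition state, and C3-H4 stands at 55% of its change in bond order. For the ring bond, C3-N2 stands at 12% of its change in bond order. The bond between the nitrogens appears as N2-N4 with a bond order of 1.13. Over the whole set, on average the three forming and breaking bonds stand at 45% of their change in bond order.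

Next the energies, and a word on how they are counted: what follows is electronic energy at B3LYP-D3/TZVP in the gas phase wherever nothing else is named, with each barrier counted from the reactant as the data set optimised it on its own. The saddle point and the energies, at B3LYP-D3/TZVP, come from the RGD1 data set, which assigned the saddle point to this reaction with a trained classifier and reports no path followed from it at a DFT level; ours, on the data set's geometries, are the bond orders and charges, at B3LYP-D3(BJ)/def2-SVP. The data set lists this step in the opposite direction: the side told here as the reactant is the one that it lists as the product, and the barrier told here is counted from the data set's own energies of the saddle point and of that side. For the climb the calculation gives a barrier in electronic energy at B3LYP-D3/TZVP in the gas phase (above the reactant as the data set optimised it on its own) that comes to 66.8 kcal/mol. Between the two sides it gives a reaction energy of -40.0 kcal/mol in electronic energy at B3LYP-D3/TZVP in the gas phase (between the molecules of the two sides, each as the data set optimised it on its own). For the way back it gives a 106.8 kcal/mol reverse barrier in electronic energy at B3LYP-D3/TZVP in the gas phase (above the product as the data set optimised it on its own).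

Now the verdicts, item by item. On the height: the blind forecast of 38.0 kcal/mol for the barrier in electronic energy at B3LYP-D3/TZVP in the gas phase (above the reactant as the data set optimised it on its own) was 28.8 kcal/mol too low. On the ring bond: the blind forecast of 1.95 Å for C3-N2 at the transition state was 0.50 Å too long. On the new bond to hydrogen: the forecast of 1.40 Å for C3-H4 was 0.17 Å too long. On the position of the saddle point: the blind forecast that the transition state would be central holds: this is a central transition state.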